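The opening thought on seeing `C[NH:5][C@H:2](N)[C@@:7](N)(O)[NH:6]C>>C[NH:5][C@@:7](N)(O)[C@H:2](N)[NH:6]C` is of a swap: in the reactant N5 sits on C2 and N6 on C7, and in the product each nitrogen stands on the other carbon. Read off the drawing, C7-N5 and C2-N6 form, while C7-N6 and C2-N5 break. The reacting atoms C2, C7, N5 and N6 form a ring of four atoms at the transition state.

The forecaster reasoned that one concerted motion would carry the two methylamino groups in opposite directions across the bond between the two carbons. It reasoned that both nitrogens would bridge the two carbons at once. The forecaster argued that the two ends should be nearly identical in energy because they share one constitution. The forecaster concluded that a near-thermoneutral path and a symmetric migration would place the transition state centrally. Both nitrogens were expected to stand at roughly equal distances from both carbons, and C7-N5 and C7-N6 should then be partial bonds of one common length. The forecaster argued that two single bonds would have to be partly broken at once in a four-membered ring. It thought that the amino and hydroxyl substituents would lend some stabilisation, and that nitrogen lone pairs would donate into the incipient bonds. The forecaster concluded that the exchange would remain very costly all the same.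

Now the optimised structures. The saddle point has a single imaginary frequency of 721i cm-1, and the path has a single stage. The reactant end has a C7-N6 distance of 1.48 Å at the reactant end of the path and a C2-N5 distance of 1.45 Å. The product end has a C7-N5 distance of 1.47 Å at the product end of the path and a C2-N6 distance of 1.44 Å.

At the saddle point the geometry has a C7-N5 distance of 2.42 Å at the transition state. The forecast of 2.10 Å for C7-N5 came out 0.32 Å too short. The other nitrogen on this carbon gives a C7-N6 distance of 2.45 Å. The forecast of 2.10 Å for C7-N6 came out 0.35 Å too short. Around C2 the optimised structure has a C2-N6 distance of 2.01 Å and a C2-N5 distance of 2.00 Å. Both nitrogens thus stand closer to C2 than to C7, against the forecast of roughly equal distances from both carbons.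

The bond orders are of Wiberg's kind, in the IAO basis and the charges are IAO charges, at B3LYP-D3(BJ)/def2-SVP. Around C7 the saddle point has a C7-N5 bond order of 0.12 at the transition state and a C7-N6 bond order of 0.10. Around C2 the values are a C2-N6 bond order of 0.40 and a C2-N5 bond order of 0.40. In terms of progress, C7-N5 stands at 9% of its change in bond order, and C7-N6 stands at 92% of its change in bond order. For the bonds to C2, C2-N6 stands at 38% of its change in bond order, and C2-N5 stands at 61% of its change in bond order. The four forming and breaking bonds have made 50% of their change in bond order on average, with a synchronicity of 0.65 at the transition state. The blind forecast that the transition state would be central holds: the transition state is central. Along the path C7-N6 changes before C7-N5, and along the path C2-N5 changes before C7-N5. Of the stretching of the four forming and breaking bonds in the imaginary mode, C2-N6 makes up 50%, and of the stretching of the four forming and breaking bonds in the imaginary mode, C2-N5 makes up 46%.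

The nitrogens come next, with N6 with a charge of -0.44 e at the reactant end of the path beside N6 with a charge of -0.60 e at the transition state. For the other nitrogen the pair is N5 with a charge of -0.40 e at the reactant end of the path and N5 with a charge of -0.59 e at the transition state.

The energy of the exchange remains. What follows is electronic energy at M06-2X/def2-TZVP on geometries from B3LYP-D3(BJ)/def2-SVP in the gas phase wherever nothing else is named, with each barrier counted from the minimum at the reactant end of the path. For the swap itself there is a -1.0 kcal/mol reaction energy in electronic energy between the minima at the two ends of the path at M06-2X/def2-TZVP//B3LYP-D3(BJ)/def2-SVP in the gas phase. The saddle point stands at a barrier in electronic energy above the minimum at the reactant end of the path at M06-2X/def2-TZVP//B3LYP-D3(BJ)/def2-SVP in the gas phase that comes to 95.0 kcal/mol. The blind forecast of 48.0 kcal/mol for the barrier in electronic energy above the minimum at the reactant end of the path at M06-2X/def2-TZVP//B3LYP-D3(BJ)/def2-SVP in the gas phase came out 47.0 kcal/mol too low.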